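Faced with `C1c2c(CN(C[C:5]#[CH:6])C1)cc(OC(=O)N1CCCC1)cc2.C1CCC([N:1]=[N+:9]=[N-:7])CC1>>[c:5]1([n:7][n:9][n:1](C2CCCCC2)[cH:6]1)CN1CCc2c(C1)cc(OC(N1CCCC1)=O)cc2`, the forecaster thought of bending: the azide would have to bend at its central nitrogen N9, and the alkyne would have to bend away from linearity. The forecaster was given the structures, the bonds that change, the method and the questions, and no number. The drawing shows a cycloaddition of an azide to a terminal alkyne that gives the 1,4-triazole.

What has to be known before any height can be named? The forecaster reasoned that the barrier would be paid chiefly in that bending, before much bonding had developed. What, then, would the groups on the two alkyne carbons and on the azide add? The forecaster judged that the cyclohexyl group on N1 would have only a small effect, with nothing but hydrogen on C6 in this orientation. It expected the ring amine nitrogen beyond C5 neither to activate the alkyne strongly nor to deactivate it. The forecaster thought the carbamate and the aromatic ring too remote to matter. One more item entered the estimate. It reasoned that contact between the two partners in the reactant would be lost at the transition state, and that this loss should add to the barrier.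

What would fix the two lengths? The forecaster expected the unsubstituted carbon C6 to be the easier one to reach. It expected a shorter distance at C6-N1 and a longer one at C5-N7. The forecaster concluded with one figure for the barrier and one length for each new bond.

Each of these items can now be checked against a number. The source of both geometries and energies is a neural network potential, OrbMol v2. The potential approximates ωB97M-V/def2-TZVPD. Energies and geometries both include a correction from a small network trained on related steps at the potential's target DFT level. Values are gas-phase electronic energy, counted from the partners' complex.

What is the energy balance of the step? The computation returns a reaction energy that comes to -66.2 kcal/mol, between the two end minima. And how high is the step itself? It comes with an activation barrier of 28.5 kcal/mol. The blind guess of 23.0 kcal/mol for the barrier lay 5.5 kcal/mol too low. One conformer and arrangement of the partners was followed, and a lower one may exist.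

Now the two new bonds. What do they measure in their finished state? The optimised structures have C6-N1 measuring 1.35 Å at the end of the path and C5-N7 at 1.36 Å in the path's last minimum.

How far have the bonds changed at the saddle point? GFN2-xTB gave charges and Wiberg bond orders. The two new bonds show a bond order of 0.26 for C6-N1 at the transition state and a bond order of 0.25 for C5-N7. The bonds of the alkyne and the azide show a bond order of 2.59 for C6-C5, a bond order of 1.48 for N1-N9 and a bond order of 2.08 for N9-N7.

That leaves the distances, the last thing to ask about. The saddle point has C6-N1 of length 2.12 Å. The forecast of 2.10 Å for C6-N1 turned out 0.02 Å too short. The other new bond stands with C5-N7 at 2.17 Å in the transition state. The guess of 2.23 Å for C5-N7 proved 0.06 Å too long.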